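`C[C@@H:3]1[C:4](=O)[CH:7]=[C:5]1c1c(F)c(F)c(F)c(F)c1F>>C/[CH:3]=[C:5](/c1c(F)c(F)c(F)c(F)c1F)[CH:7]=[C:4]=O`

`CO[C:5]1=[CH:7][C:4](=O)[C@@H:3]1C>>CO/[C:5]([CH:7]=[C:4]=O)=[CH:3]/C`

The two reactions drawn here belong to one class: read from left to right, each is an electrocyclic ring opening of a cyclobutenone to a vinylketene.

What stays the same in both reactions is the ring and the way it opens. Each reactant is a cyclobutenone, a four-membered carbon ring that holds one ketone and one double bond. The labels run alike in the pentafluorophenyl member and the methoxy member: C3 is the saturated stereocentre and carries a methyl group and a hydrogen, C4 is the carbonyl carbon, C7 is the vinylic carbon that bears a hydrogen, and C5 is the vinylic carbon bonded to C3. The one bond that breaks is C4-C3, and no bond forms between atoms that were apart in the ring. As drawn, C5-C3 rises to a double bond, C4-C7 rises to a double bond, and C7-C5 drops to a single bond. The one group changed is the substituent on C5: a pentafluorophenyl ring, attached through a ring carbon, in the pentafluorophenyl member, and a methoxy group, attached through its oxygen, in the methoxy member. C5 is neither end of the breaking bond; it stands next to C3, one end of C4-C3. Each product is an open-chain vinylketene: C4 carries the oxygen and is double-bonded to C7, C7 is singly bonded to C5, and C5 keeps its group and is double-bonded to C3, which keeps the methyl group.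

No lower barrier is named where the two lie within 1.0 kcal/mol; for either member a barrier is the height above the reactant at its lowest located minimum; the numbers compared are electronic energies in the gas phase; the energies at both levels rest on the geometries optimised at B3LYP-D3(BJ)/def2-SVP.

At B3LYP/def2-SVP the barrier is 31.3 kcal/mol for the pentafluorophenyl member and 28.2 kcal/mol for the methoxy member, a gap of 3.1 kcal/mol with the methoxy member as the lower.

At B3LYP-D3(BJ)/def2-SVP the calculation gives 30.7 kcal/mol for the pentafluorophenyl member and 27.3 kcal/mol for the methoxy member, a gap of 3.4 kcal/mol with the methoxy member as the lower.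

Between B3LYP/def2-SVP and B3LYP-D3(BJ)/def2-SVP the two barriers move by -0.6 kcal/mol (the pentafluorophenyl member) and -0.9 kcal/mol (the methoxy member); taken as the methoxy member's barrier less the pentafluorophenyl member's, the gap is -3.1 kcal/mol at B3LYP/def2-SVP and -3.4 kcal/mol at B3LYP-D3(BJ)/def2-SVP, a move of 0.3 kcal/mol.

Across 350 counted pairs of 307 reactions in this class, a single barrier moves by a median of 0.6 kcal/mol, the gap of a pair by a median of 0.3 kcal/mol, signs left aside; eight of ten gaps keep within 0.7 kcal/mol; 221 of the pairs have a gap that is called at B3LYP/def2-SVP: at B3LYP-D3(BJ)/def2-SVP the order is kept in 211 of these, turned round in none and too close to call in 10; the count holds this pair too.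

Where a further pair of the class comes in, the gap at B3LYP/def2-SVP stands for the gap at B3LYP-D3(BJ)/def2-SVP, give or take 0.7 kcal/mol in eight cases of ten; a single barrier is another matter: its median move, 0.6 kcal/mol, is at least twice the gap's, 0.3 kcal/mol; how true either level is lies outside these numbers.

The gap of this pair moves by 0.3 kcal/mol, which lies within the 0.7 kcal/mol of eight in ten; the methoxy member has the lower barrier at B3LYP/def2-SVP and at B3LYP-D3(BJ)/def2-SVP alike: the order holds.

How often such an estimate holds was counted on some computed cases of the class; for further cases it may hold less often.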